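`Fc1co[c:2]([N:7]=[N+:4]=[N-:9])[n:5]1>>Fc1co[c:2]2[n:7][n:4][n:9][n:5]12`

`c1c[n:5][c:2]([N:7]=[N+:4]=[N-:9])o1>>c1c[n:5]2[n:9][n:4][n:7][c:2]2o1`

The two reactions drawn here belong to one class: read from left to right, each is an azide-tetrazole ring closure.

Both reactions start from an oxazole ring with an azide group on C2, the ring carbon between the ring oxygen and the ring nitrogen N5. In the fluoro member and the hydrogen member alike, the azide chain runs from C2 through N7 and N4 to the end nitrogen N9. The new bond joins that end nitrogen to the ring nitrogen: N5-N9 forms, and no bond breaks as drawn. The atoms C2, N7, N4, N9 and N5 now make up a new five-membered ring. One group is changed: the ring carbon bonded to N5 carries a fluorine atom in the fluoro member and a hydrogen atom in the hydrogen member. That group therefore sits next to the reacting atom N5, and its carbon neither forms nor breaks a bond. Each product has a tetrazole ring fused to the oxazole ring, the two sharing C2 and N5, and the fluoro member's product keeps its fluorine on the same carbon.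

The zero of both barriers is the reactant at its lowest located minimum; the geometries come from B3LYP-D3(BJ)/def2-SVP for both levels; no lower barrier is named where the two lie within 1.0 kcal/mol; all barriers here are electronic energies in the gas phase.

The fluoro member's barrier stands at 34.4 kcal/mol and the hydrogen member's at 31.4 kcal/mol at M06-2X/def2-TZVP; the hydrogen member's is the lower by 3.0 kcal/mol.

At ωB97M-V/def2-TZVP one finds a barrier of 30.3 kcal/mol for the fluoro member and of 27.3 kcal/mol for the hydrogen member, a gap of 3.0 kcal/mol with the hydrogen member as the lower.

Going from M06-2X/def2-TZVP to ωB97M-V/def2-TZVP, the barrier of the fluoro member moves by -4.1 kcal/mol, that of the hydrogen member by -4.1 kcal/mol: taken as the hydrogen member's barrier less the fluoro member's, the gap is -3.0 kcal/mol before the change and after, the same to the tenth.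

With 424 pairs of 368 reactions of this class counted, barriers move by 3.5 kcal/mol in the median, gaps by 0.1 kcal/mol, each taken without its sign; in eight of ten pairs the gap moves by 0.1 kcal/mol at most; where the gap is called at M06-2X/def2-TZVP, in 58 pairs, the order holds at ωB97M-V/def2-TZVP in 51, turns in none and is too close to call in 7; this pair is one of those counted.

Should a further pair of this class come up, what the gap is at M06-2X/def2-TZVP serves as the estimate at ωB97M-V/def2-TZVP, and eight of ten stay within 0.1 kcal/mol of that; a single barrier is another matter: its median move, 3.5 kcal/mol, is at least twice the gap's, 0.1 kcal/mol; the 0.1 kcal/mol comes from the spread of the gaps' moves and says nothing of the error of either level.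

With 0.0 kcal/mol, the move of this pair's gap lies within the allowance of 0.1 kcal/mol; the hydrogen member has the lower barrier at M06-2X/def2-TZVP and at ωB97M-V/def2-TZVP alike: the order holds.

How often such an estimate holds was counted on some computed cases of the class; for further cases it may hold less often.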